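Notes on the cycloaddition of `C[C:7]([CH:5]=[CH2:1])=[CH2:9]` with `O=C1N(C2CC2)C(=O)[CH:8]=[CH:2]1`. On the first partner, the four diene carbons run C1, C5, C7, C9, and a methyl group stands on C7. C1 and C9 are bare methylene ends, and C5 carries one hydrogen. On the second partner, C2 and C8 are joined by the double bond, each bears one hydrogen, and each is bonded to a carbonyl carbon. The imide ring has five atoms as drawn: those two carbons, the two carbonyl carbons and a nitrogen. That nitrogen carries a cyclopropyl group.

Both paths change the same bonds. C1-C2 forms and C9-C8 forms. C1-C5 drops to a single bond, C7-C9 drops to a single bond, C2-C8 drops to a single bond, and C5-C7 rises to a double bond. At the transition state the reacting atoms form a ring of six atoms. The fork is therefore one of name: the endo path leads to `C[C:7]1=[CH:5][CH2:1][C@H:2]2C(=O)N(C3CC3)C(=O)[C@H:8]2[CH2:9]1`, and the exo path leads to `C[C:7]1=[CH:5][CH2:1][C@@H:2]2C(=O)N(C3CC3)C(=O)[C@@H:8]2[CH2:9]1`. The two drawn products differ in the stereo marks at C2 and C8, but they are simply mirror images, and each path gives both.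

The forecaster reasoned that the carbonyl groups would overlap with the developing pi system of the diene at C5 and C7 on the endo path. It thought that this overlap would be lost on the exo path. The forecaster assumed that the methyl group and the cyclopropyl group would act on both paths nearly equally. The forecaster reasoned that greater contact between diene and imide on the endo path should add a further attraction. The forecaster expected that the endo path would have the lower barrier. It also guessed a size for the gap between the two barriers.

Unless something else is named, an energy here is an electronic energy at ωB97M-V/def2-TZVP on geometries from B3LYP-D3(BJ)/def2-SVP in the gas phase, and a barrier is counted from the separated molecules. The blind forecast that the endo path would have the lower barrier holds: the barrier in electronic energy above the separated molecules at ωB97M-V/def2-TZVP//B3LYP-D3(BJ)/def2-SVP in the gas phase on the exo path, 15.2 kcal/mol, is higher than that on the endo path, 10.5 kcal/mol. On the size of the gap, the blind forecast of 1.5 kcal/mol for the gap by which the endo path would lie below the other, both barriers taken in electronic energy above the separated molecules at ωB97M-V/def2-TZVP//B3LYP-D3(BJ)/def2-SVP in the gas phase, came out 3.2 kcal/mol too small. The barrier in electronic energy above the separated molecules at ωB97M-V/def2-TZVP//B3LYP-D3(BJ)/def2-SVP in the gas phase of the exo path lies 4.7 kcal/mol above that of the endo path, and the endo path is favoured over the exo path, of the paths computed.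

Now the two saddle points. Bond orders are Wiberg bond orders in the IAO basis and charges are IAO charges, at B3LYP-D3(BJ)/def2-SVP. The transition state is early in both paths. The bonds to ask about are the two new ones, C1-C2 and C9-C8. C9-C8 and C1-C2 are about equally far along at the endo transition state, and at the exo transition state, C9-C8 and C1-C2 are about equally far along. Side by side, the two paths are about the same in the share of its change in bond order that C1-C2 has made, the share of its change in bond order that C9-C8 has made, the charge on C1, the charge on C9, the charge on C2 and the charge on C8, all at the transition state.

Next, the two products. The reaction energy in electronic energy between the separate, relaxed molecules of the two sides at ωB97M-V/def2-TZVP//B3LYP-D3(BJ)/def2-SVP in the gas phase on the endo path, -52.3 kcal/mol, is lower than that on the exo path, -49.9 kcal/mol. Since the two drawn products are enantiomers, this gap can only come from the conformers computed.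

Last, the barriers at the level of the geometries. The barrier in electronic energy above the separated molecules at B3LYP-D3(BJ)/def2-SVP in the gas phase on the exo path, 8.4 kcal/mol, is higher than that on the endo path, 3.3 kcal/mol.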